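Hidden from the forecaster was every number of the calculation: no energy, no length and no bond order reached it. In view were the structures, the bonds that change, the level and the medium. The reaction as drawn is `[CH:7]#[N+:2][CH2-:3].COC(OC)[CH:5]=[C:8](C)C>>COC(OC)[C@@H:5]1[CH2:3][N:2]=[CH:7][C:8]1(C)C`. As drawn, from left to right, this step is a 1,3-dipolar cycloaddition of a nitrile ylide to an alkene. Partner A is `[CH:7]#[N+:2][CH2-:3]`, which bears N2, C3 and C7, and partner B is `COC([CH:5]=[C:8](C)C)OC`, which bears C5 and C8. In partner A, C7 carries one hydrogen and is triple-bonded to N2, which bears the formal positive charge, while C3, a methylene end, bears the formal negative charge. In partner B, C5 and C8 share the double bond; C8 carries two methyl groups and C5 carries a dimethoxymethyl group. C3-C5 forms, C7-C8 forms, N2-C7 drops to a double bond and C8-C5 drops to a single bond. The drawn product holds a five-membered ring with one nitrogen atom and a carbon-nitrogen double bond.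

The forecaster reasoned that nitrile ylides ranked among the most reactive dipoles and that the electronic barrier against an unactivated alkene should be low. The free energy barrier should stand above it, since two combining molecules would lose translational and rotational entropy. The two methyl groups on C8 should add a further penalty. The forecaster judged these terms together and settled on one figure for the barrier. The forecaster pictured C3 as the nucleophilic end of the dipole (probably a mistake, since in a simple nitrile ylide that end is usually the nitrile carbon, here C7) and expected C3 to reach for C5, the less substituted end of the alkene. C3-C5 should therefore be the shorter bond at the transition state. C7-C8 should remain the longer one, since C8 would carry two methyl groups beside the new bond. The forecaster expected a strongly exergonic step, since a high-energy dipole would gain two sigma bonds and a ring. The forecaster concluded that such a step would have an early transition state.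

What stands at the top of the path? The calculation locates a saddle point with a single imaginary frequency of 406i cm-1. The path runs in one stage. How long are the forming bonds there? The optimised structure has C7-C8 at 2.40 Å at the transition state. The forecast of 2.70 Å for C7-C8 came out 0.30 Å too long. The same structure has C3-C5 at 2.47 Å. For this second distance, the forecast of 2.20 Å for C3-C5 came out 0.27 Å too short. C3-C5 at the transition state, 2.47 Å, is longer than C7-C8, 2.40 Å. For scale, the path ends with C7-C8 at 1.52 Å at the product end of the path and C3-C5 at 1.55 Å. The motion across the saddle point involves both new contacts: C7-C8 makes up 53% of the stretching of the two forming bonds in the imaginary mode, and C3-C5 makes up 47% of the stretching of the two forming bonds in the imaginary mode.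

Distances alone leave open how much bonding has developed. The bond orders are of Wiberg's kind, in the IAO basis and the charges are IAO charges, at B3LYP-D3(BJ)/def2-SVP. The saddle point carries C7-C8 with a bond order of 0.24 at the transition state and C3-C5 with a bond order of 0.24. The two bonds already present in the partners appear there as C8-C5 with a bond order of 1.60 and N2-C3 with a bond order of 1.47. C7-C8 has covered 24% of the way to its product bond order, and C3-C5 has covered 24% of the way to its product bond order. On average the two forming bonds stand at 24% of their change in bond order. At the transition state, C7-C8 and C3-C5 are about equally far along. Regarding the place of the saddle point on the path, the blind forecast that the transition state would be early holds: the transition state is early.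

Next come the electrons of the separate partners. Partner A has the HOMO of partner A at -5.8 eV at B3LYP-D3(BJ)/def2-SVP and the LUMO of partner A at -0.5 eV at B3LYP-D3(BJ)/def2-SVP. Partner B has the HOMO of partner B at -6.6 eV at B3LYP-D3(BJ)/def2-SVP and the LUMO of partner B at 0.3 eV at B3LYP-D3(BJ)/def2-SVP. The gap from the HOMO of partner A to the LUMO of partner B at B3LYP-D3(BJ)/def2-SVP, 6.1 eV, and the gap from the HOMO of partner B to the LUMO of partner A at B3LYP-D3(BJ)/def2-SVP, 6.2 eV, are about the same. At the saddle point, partner A has given up 0.08 e of charge at the transition state, and partner B has taken up 0.08 e of charge at the transition state.

What remains is the energy of the path. Energies are given in free energy (harmonic, 1 M) at ωB97M-V/def2-TZVP//B3LYP-D3(BJ)/def2-SVP in the gas phase and a barrier is counted from the separated molecules, unless something else is named. The step as a whole comes with a -57.8 kcal/mol reaction energy between the separate, relaxed molecules of the two sides, in free energy (harmonic, 1 M) at ωB97M-V/def2-TZVP//B3LYP-D3(BJ)/def2-SVP in the gas phase. The cost of reaching the saddle point can be split between the partners and their contact. The 11.4 kcal/mol of electronic energy to distort partner A, the 7.4 kcal/mol of electronic energy to distort partner B and the electronic interaction energy of -13.6 kcal/mol between them add up to the barrier of 5.2 kcal/mol in electronic energy above the separated molecules at B3LYP-D3(BJ)/def2-SVP in the gas phase. The electronic distortion energy of partner B at B3LYP-D3(BJ)/def2-SVP in the gas phase, 7.4 kcal/mol, is smaller than that of partner A, 11.4 kcal/mol. Two continuum media then enter the picture, each in two models. At B3LYP-D3(BJ)/def2-SVP, in electronic energy, a conductor-like polarizable continuum model of toluene in place of the gas phase raises the barrier, counted from the separated molecules, by 1.1 kcal/mol. At B3LYP-D3(BJ)/def2-SVP, in electronic energy, the SMD (solvation model based on density) continuum model of toluene in place of the gas phase raises the barrier, counted from the separated molecules, by 1.2 kcal/mol. At B3LYP-D3(BJ)/def2-SVP, in electronic energy, a conductor-like polarizable continuum model of acetonitrile in place of the gas phase raises the barrier, counted from the separated molecules, by 2.0 kcal/mol. At B3LYP-D3(BJ)/def2-SVP, in electronic energy, the SMD (solvation model based on density) continuum model of acetonitrile in place of the gas phase raises the barrier, counted from the separated molecules, by 2.0 kcal/mol. The last question is the height of the barrier across the functionals. Back in the gas phase, the barrier in free energy (harmonic, 1 M) above the separated molecules in the gas phase, always with the saddle point and the minima on both sides as optimised at B3LYP-D3(BJ)/def2-SVP, comes to 17.8 kcal/mol at B3LYP-D3(BJ)/def2-SVP, 17.7 kcal/mol at M06-2X/6-31G(d), 18.6 kcal/mol at PBE0-D3(BJ)/def2-TZVP, 21.9 kcal/mol at ωB97X-D/def2-TZVP and 20.1 kcal/mol at ωB97M-V/def2-TZVP. The blind forecast of 23.0 kcal/mol for the barrier in free energy (harmonic, 1 M) above the separated molecules at ωB97M-V/def2-TZVP//B3LYP-D3(BJ)/def2-SVP in the gas phase came out 2.9 kcal/mol too high.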